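On seeing the structures, the forecaster thought of a ring contraction in which one carbon shifts from a nitrogen to a carbon. The reactant is `C=[C:8]1C[C:6](C)=[N:9][N:2]=[N:5]1`, a six-membered ring that holds three adjacent nitrogen atoms; the product is `C=[C:8]1C[C:6]1(C)[N:9]=[N+:2]=[N-:5]`, a three-membered carbon ring that carries an azide group and a methyl group on C6. Set side by side, the two drawings show that C6-C8 forms and C8-N5 breaks. C8 bears an exocyclic methylene group in both drawings. The reacting atoms C6, N9, N2, N5 and C8 make up a ring of five at the saddle point.

The forecaster reasoned, mistakenly, that the methylene group on C8 would spread whatever electron deficiency or radical character develops at that carbon as its bond to nitrogen stretches; in fact C8 is vinylic, and that bond is orthogonal to the alkene's pi system. It reasoned that this supposed spreading should give an open transition state in which both partial bonds stay long. The forecaster expected the breaking carbon-nitrogen contact to be the longer of the two. The forecaster argued that the gain from making the azide would be offset by the cost of building a three-membered ring. It reasoned that the transition state should therefore look like the product, with the carbon-carbon bond already substantially made. On the barrier, the forecaster judged that such a shift would be geometrically awkward and could draw only a small benefit from orbital overlap. The forecaster expected a barrier above that of a simple pericyclic closure.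

Now the calculation, geometry before energy. The saddle point shows 1.69 Å for C6-C8 and 2.01 Å for C8-N5 at the transition state. For what these distances mean electronically a definition is needed: by bond order is meant the Wiberg bond order in the IAO basis, by charge the IAO charge, at B3LYP-D3(BJ)/def2-SVP on the data set's geometries. The calculation gives C6-C8 with a bond order of 0.66 at the transition state and C8-N5 with a bond order of 0.45. On how far each has come: C6-C8 stands at 69% of its change in bond order, and C8-N5 stands at 60% of its change in bond order. As a single figure for the pair, on average the two forming and breaking bonds stand at 65% of their change in bond order. The nitrogen chain is described by N2-N5 with a bond order of 2.03, N2-N9 with a bond order of 1.38 and C6-N9 with a bond order of 1.18. The calculation also gives a synchronicity of 0.94 at the transition state. The charges on the three atoms of the two sigma bonds are given as N5 with a charge of -0.16 e at the transition state, C8 with a charge of -0.03 e and C6 with a charge of 0.17 e.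

For the energies a convention has to be fixed: what follows is electronic energy at B3LYP-D3/TZVP in the gas phase wherever nothing else is named, with each barrier counted from the reactant as the data set optimised it on its own. The energies are the RGD1 data set's own, at B3LYP-D3/TZVP; the set assigned the saddle point to this reaction with a trained classifier and reports no path followed from it at a DFT level; bond orders and charges are ours, at B3LYP-D3(BJ)/def2-SVP on the data set's geometries. What is shown is thus bounded by that statement of provenance. The calculation gives a barrier of 64.1 kcal/mol in electronic energy at B3LYP-D3/TZVP in the gas phase (above the reactant as the data set optimised it on its own). Between the two sides it gives a reaction energy of 19.1 kcal/mol in electronic energy at B3LYP-D3/TZVP in the gas phase (between the molecules of the two sides, each as the data set optimised it on its own). For the way back it gives a 45.0 kcal/mol reverse barrier in electronic energy at B3LYP-D3/TZVP in the gas phase (above the product as the data set optimised it on its own).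

The verdicts are taken item by item. On the position of the saddle point: the blind forecast that the transition state would be late holds: the saddle point is late. On the forming bond: the blind forecast of 2.05 Å for C6-C8 at the transition state came out 0.36 Å too long. On the breaking bond: the forecast of 2.15 Å for C8-N5 came out 0.14 Å too long, which counts as a hit. On the height of the climb: the blind forecast of 38.0 kcal/mol for the barrier in electronic energy at B3LYP-D3/TZVP in the gas phase (above the reactant as the data set optimised it on its own) came out 26.1 kcal/mol too low.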